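Four bonds have to change in `COC(=O)C[C:2]1=[CH:7][C:1](=O)[C:6]1(C)C>>COC(=O)C[C:2]([CH:7]=[C:1]=O)=[C:6](C)C`: C1-C6, C1-C7, C2-C6 and C7-C2, and these are all the bonds of the ring. C1-C6 is the one that breaks, the single bond between the carbonyl carbon C1 and the quaternary carbon C6. No new link between atoms forms anywhere: every other change is a change of order between atoms that stay bonded. C1-C7 rises to a double bond. C2-C6 rises to a double bond. C7-C2 drops to a single bond.

Read around the reactant `COC(=O)C[C:2]1=[CH:7][C:1](=O)[C:6]1(C)C`, the ring holds four carbons. C1 bears the ring's carbonyl oxygen, C7 bears a hydrogen and is joined to C2 by the ring's one carbon-carbon double bond, C2 bears the methylene that leads to the methyl ester, and C6 bears two methyl groups. With C1-C6 broken, C1 keeps two neighbours, C7 and the oxygen, and in the product `COC(=O)C[C:2]([CH:7]=[C:1]=O)=[C:6](C)C` it carries a double bond to each of them: this is the ketene unit at the end of the chain. C6 keeps C2 and its two methyl groups as neighbours, and the double bond to C2 makes a tetrasubstituted alkene. C7 stands between the two units, joined to C2 by a single bond, so the ketene and the alkene are linked through it.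

The ester side chain is drawn alike on both sides, and its bonds stand outside the list of changes. The oxygen on C1 is drawn with a double bond on both sides as well. The drawing trades one ring bond for one carbon-carbon double bond: the reactant has one such double bond, the product two and no ring. Both sides share one formula, and neither bears a formal charge. What remains is how high the saddle point between these two structures lies.

Each number in a solvent rests on single points at the gas-phase geometries, in electronic energy at B3LYP-D3(BJ)/def2-SVP, and is set against the gas phase; the barrier is counted from the minimum at the reactant end of the path; up to 0.5 kcal/mol counts as about the same. In the calculation, the opening of the ring has a barrier of 28.6 kcal/mol in the gas phase. For acetonitrile, the conductor-like model raises the barrier by 2.2 kcal/mol; SMD raises it by 2.3 kcal/mol. For toluene, the conductor-like model raises the barrier by 1.1 kcal/mol; SMD raises it by 1.3 kcal/mol. In the conductor-like model the barrier comes out 1.1 kcal/mol higher in acetonitrile than in toluene. Charges are IAO charges. The labelled atoms are C1, C2, C6 and C7, the carbons of the ring as drawn in the reactant; at them C1-C6 breaks, C1-C7 rises to a double bond, C2-C6 rises to a double bond and C7-C2 drops to a single bond. The labelled atoms bear 0.16 e more charge, whatever its sign, at the transition state than at the reactant end of the path. In every 100 steps computed alike whose labelled atoms bear over 0.10 e more charge, signs aside, at the transition state, acetonitrile in the conductor-like model lowers the barrier in 64, raises it in 15 and leaves it about the same in 21: this step belongs to the 15 with the higher barrier; in SMD acetonitrile raises this step's barrier.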